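What can be read off the drawing, before any energy is known? The reaction is `CC[C:6]#[N+:3][CH2-:5].c1csc([C:2]#[CH:9])c1>>CC[C:6]1=[N:3][CH2:5][C:2](c2cccs2)=[CH:9]1`, and the second member brings `[CH:9]#[C:2]SC` to the same partner. The varied group sits on C2, directly on a reacting atom: C5-C2 forms there, and C6-C9 forms at the neighbouring alkyne carbon, which carries only hydrogen. In one member C2 bears a 2-thienyl ring, and in the other it bears a methylthio group. The ethyl group on C6 and the methylene end C5 are identical in both.

What should that one change do? The forecaster reasoned that the barrier would depend mainly on how well the alkyne accepts electrons. It expected the thienyl ring to extend the pi system and to lower the empty orbital of the alkyne. The forecaster reasoned that the lone pair on sulfur would lower that orbital less than a full ring, but was mistaken to think that it lowers the orbital at all: the lone pair itself is a pi donor and tends to raise it. The forecaster concluded that the methylthio member would have the barrier above the thienyl one, and it reasoned that two soft and polarizable groups should keep the gap between them in check.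

Unless the sentence names something else, read every energy as electronic energy at ωB97M-V/def2-TZVP on geometries from B3LYP-D3(BJ)/def2-SVP in the gas phase and every barrier as measured from the separated molecules. On the direction of the effect, the blind forecast that the 2-thienyl member would have the lower barrier does not hold: the barrier in electronic energy above the separated molecules at ωB97M-V/def2-TZVP//B3LYP-D3(BJ)/def2-SVP in the gas phase for the 2-thienyl member, 8.0 kcal/mol, is higher than that for the methylthio member, 4.6 kcal/mol. The blind forecast of 1.5 kcal/mol for the gap by which the 2-thienyl member would lie below the other, both barriers taken in electronic energy above the separated molecules at ωB97M-V/def2-TZVP//B3LYP-D3(BJ)/def2-SVP in the gas phase, came out 4.9 kcal/mol too large. What, then, is the difference itself? The barrier in electronic energy above the separated molecules at ωB97M-V/def2-TZVP//B3LYP-D3(BJ)/def2-SVP in the gas phase of the 2-thienyl member lies 3.4 kcal/mol above that of the methylthio member.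

Can that difference be seen at the saddle point? The natural place to look is the bond that forms at the substituted carbon, C5-C2. Bond orders are Wiberg bond orders in the IAO basis, at B3LYP-D3(BJ)/def2-SVP. Set side by side, the two members are about the same in the C5-C2 distance, the mean share of their change in bond order that the two forming bonds have made and the synchronicity, all at the transition state.

What about the other new bond, at the carbon that carries hydrogen? C6-C9 at the transition state of the 2-thienyl member, 2.34 Å, is shorter than that bond at the transition state of the methylthio member, 2.39 Å.

And how do the two distances stand within each member? In the thienyl case, C6-C9 at the transition state of the 2-thienyl member, 2.34 Å, is shorter than C5-C2, 2.66 Å. For the sulfur case, C5-C2 at the transition state of the methylthio member, 2.68 Å, is longer than C6-C9, 2.39 Å.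

Where on the path do these saddle points lie? The transition state is early in both members.

Where does the step end? At the product side, the reaction energy in electronic energy between the separate, relaxed molecules of the two sides at ωB97M-V/def2-TZVP//B3LYP-D3(BJ)/def2-SVP in the gas phase for the methylthio member, -100.1 kcal/mol, is lower than that for the 2-thienyl member, -98.0 kcal/mol.

One question remains for a sceptic: how far does the barrier difference hang on the level? The barrier in electronic energy above the separated molecules at B3LYP-D3(BJ)/def2-SVP in the gas phase for the methylthio member, 1.6 kcal/mol, is lower than that for the 2-thienyl member, 4.4 kcal/mol.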